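`Br/[CH:1]=[CH:6]/[CH:9]=[CH2:7].O=C[C:4](Cl)=[CH2:3]`

How high is the barrier of this step, when one saddle point seems to carry so many numbers?

Begin with the groups on the reacting atoms. Bromine sits on C1, at one end of the chain in `Br/[CH:1]=[CH:6]/[CH:9]=[CH2:7]`, and C7 at the other end is a bare methylene. In `O=C[C:4](Cl)=[CH2:3]`, C4 carries chlorine and the formyl group, and C3 is a methylene end. The product as drawn is `O=C[C@@:4]1(Cl)[C@H:1](Br)[CH:6]=[CH:9][CH2:7][CH2:3]1`. Two bonds form, C1-C4 and C7-C3, and a six-membered ring closes. C9-C6 rises to a double bond, while C6-C1, C7-C9 and C3-C4 each drop to a single bond.

The step drawn here, read from left to right, is a Diels-Alder reaction.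

The path in question is exo, with the formyl group s-cis to the C3-C4 double bond.

The forecaster reasoned that the formyl group and the chlorine on C4 would make the dienophile a reasonably good electron acceptor. It thought that the diene would have to twist out of its extended shape. It reasoned too that bromine on C1 would come close to the chlorine on C4, and that both costs should raise the barrier. The forecaster expected a strongly downhill reaction, with two pi bonds traded for two sigma bonds. It reasoned that the adjacent halogens and the lost conjugation of the aldehyde with its double bond would make the release somewhat smaller than for unsubstituted partners.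

Now fix the ground rules: here the level is ωB97M-V/def2-TZVP//B3LYP-D3(BJ)/def2-SVP in the gas phase, energies are told in electronic energy and a barrier is measured from the separated molecules, save where something else is named. On that footing the calculation gives a barrier of 16.1 kcal/mol at ωB97M-V/def2-TZVP//B3LYP-D3(BJ)/def2-SVP in the gas phase, in electronic energy, above the separated molecules. On the height of the climb, the blind forecast of 22.0 kcal/mol for the barrier in electronic energy above the separated molecules at ωB97M-V/def2-TZVP//B3LYP-D3(BJ)/def2-SVP in the gas phase proved 5.9 kcal/mol too high.

Next, take the kinds of energy one at a time. Zero-point energy is the vibrational energy that a molecule keeps even in its lowest state. Including it brings a barrier of 17.9 kcal/mol at ωB97M-V/def2-TZVP//B3LYP-D3(BJ)/def2-SVP in the gas phase, in electronic energy with zero-point energy, above the separated molecules. Enthalpy brings a barrier of 17.2 kcal/mol at ωB97M-V/def2-TZVP//B3LYP-D3(BJ)/def2-SVP in the gas phase, in enthalpy, above the separated molecules. Free energy brings a barrier of 30.8 kcal/mol at ωB97M-V/def2-TZVP//B3LYP-D3(BJ)/def2-SVP in the gas phase, in free energy (harmonic, 1 atm), above the separated molecules. Treating the low modes after Grimme brings a barrier of 31.7 kcal/mol at ωB97M-V/def2-TZVP//B3LYP-D3(BJ)/def2-SVP in the gas phase, in free energy (low modes after Grimme, 1 atm), above the separated molecules. Changing the standard state brings a barrier of 28.9 kcal/mol at ωB97M-V/def2-TZVP//B3LYP-D3(BJ)/def2-SVP in the gas phase, in free energy (harmonic, 1 M), above the separated molecules. With both treatments in place, the calculation shows a barrier of 29.8 kcal/mol at ωB97M-V/def2-TZVP//B3LYP-D3(BJ)/def2-SVP in the gas phase, in free energy (low modes after Grimme, 1 M), above the separated molecules.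

Then ask where the count starts. The two partners also form a complex, and from there the calculation has a barrier of 18.8 kcal/mol at ωB97M-V/def2-TZVP//B3LYP-D3(BJ)/def2-SVP in the gas phase, in electronic energy, above the complex of the two partners. Counted from the complex of the two partners the barrier in electronic energy at B3LYP-D3(BJ)/def2-SVP in the gas phase is 4.6 kcal/mol higher than counted from the separated molecules. Keep basis-set superposition in mind: with a double-zeta basis, partners that sit close use each other's basis functions, so the complex and the saddle point both come out a few kcal/mol too low relative to the separated molecules. The same complex, as zero for free energy, gives a barrier of 22.6 kcal/mol at ωB97M-V/def2-TZVP//B3LYP-D3(BJ)/def2-SVP in the gas phase, in free energy (harmonic, 1 M), above the complex of the two partners.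

Last comes where the step leads. The path ends with a -43.6 kcal/mol reaction energy at ωB97M-V/def2-TZVP//B3LYP-D3(BJ)/def2-SVP in the gas phase, in electronic energy, between the minima at the two ends of the path. The geometry level shows a -40.8 kcal/mol reaction energy at B3LYP-D3(BJ)/def2-SVP in the gas phase, in electronic energy, between the minima at the two ends of the path. The separate molecules show a -47.2 kcal/mol reaction energy at ωB97M-V/def2-TZVP//B3LYP-D3(BJ)/def2-SVP in the gas phase, in electronic energy, between the separate, relaxed molecules of the two sides. The blind forecast of -33.0 kcal/mol for the reaction energy in electronic energy between the separate, relaxed molecules of the two sides at ωB97M-V/def2-TZVP//B3LYP-D3(BJ)/def2-SVP in the gas phase proved 14.2 kcal/mol too high.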